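Question: for the step `CC(C)[c:1]1[cH:3][c:4](O)[n:5][nH:2]1>>CC(C)[C:1]12[N:5]([C:4](O)=[CH:3]1)[NH:2]2`, how high is the barrier at the level of the geometries, and how does that number move when other levels are applied to those geometries?

Answer. Start with the structure of the reactant, `CC(C)[c:1]1[cH:3][c:4](O)[n:5][nH:2]1`. It is a ring of five atoms, C1, C3, C4, N5 and N2. C1 carries an isopropyl group and sits between C3 and N2. N2 bears a hydrogen and is bonded to N5. C4 carries a hydroxyl group and sits between C3 and N5. C3 has only a hydrogen.

In the product, `CC(C)[C:1]12[N:5]([C:4](O)=[CH:3]1)[NH:2]2`, the same atoms are connected in a new way. The one new bond is C1-N5, which forms across the ring between two atoms that were separated by N2 on one side and by C3 and C4 on the other. No bond of the drawn structure breaks. With C1-N5 in place, C1 has four single bonds, to the isopropyl carbon, C3, N2 and N5, and the product is bicyclic, with C1-N5 as the bond that both rings share. One ring holds C1, N5 and N2; the second holds C1, C3, C4 and N5. The only double bond drawn in the product lies between C4 and C3, still next to the hydroxyl group. At the saddle point the reacting atoms C1 and N5 form a ring of three atoms with the bridging N2, while the bonds that form or change order in the Kekulé form make the larger ring of C1, C3, C4 and N5.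

The open questions are these. How high is the climb to that saddle point? What does the product cost against the reactant? How many kilocalories does the barrier move when the level changes while the structures stay as optimised?

A convention is needed for what comes next: unless something else is named, an energy here is an electronic energy at B3LYP-D3(BJ)/def2-SVP in the gas phase, and a barrier is counted from the minimum at the reactant end of the path. On that footing the ring closure has a 100.7 kcal/mol barrier in electronic energy above the minimum at the reactant end of the path at B3LYP-D3(BJ)/def2-SVP in the gas phase. For the product minimum the calculation finds a reaction energy in electronic energy between the minima at the two ends of the path at B3LYP-D3(BJ)/def2-SVP in the gas phase that comes to 81.8 kcal/mol.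

Now the other levels, beginning with the one that keeps the basis set and leaves out the dispersion term. There the step shows a 100.9 kcal/mol barrier in electronic energy above the minimum at the reactant end of the path at B3LYP/def2-SVP//B3LYP-D3(BJ)/def2-SVP in the gas phase. As for that term, at B3LYP-D3(BJ)/def2-SVP, in electronic energy, the D3(BJ) dispersion term moves the barrier, counted from the minimum at the reactant end of the path, by 0.2 kcal/mol, which counts as about the same.

Next come the two levels with the other basis set, one after another. The single points of the one named earlier in this pair yield a 97.4 kcal/mol barrier in electronic energy above the minimum at the reactant end of the path at M06-2X/def2-TZVP//B3LYP-D3(BJ)/def2-SVP in the gas phase, and beside it stands a reaction energy in electronic energy between the minima at the two ends of the path at M06-2X/def2-TZVP//B3LYP-D3(BJ)/def2-SVP in the gas phase that comes to 75.3 kcal/mol. Against the starting number, in electronic energy in the gas phase, the change from B3LYP-D3(BJ)/def2-SVP to M06-2X/def2-TZVP//B3LYP-D3(BJ)/def2-SVP lowers the barrier, counted from the minimum at the reactant end of the path, by 3.3 kcal/mol.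

The remaining level assigns the step a 95.4 kcal/mol barrier in electronic energy above the minimum at the reactant end of the path at ωB97M-V/def2-TZVP//B3LYP-D3(BJ)/def2-SVP in the gas phase, along with a reaction energy in electronic energy between the minima at the two ends of the path at ωB97M-V/def2-TZVP//B3LYP-D3(BJ)/def2-SVP in the gas phase that comes to 75.1 kcal/mol. For this comparison, in electronic energy in the gas phase, the change from B3LYP-D3(BJ)/def2-SVP to ωB97M-V/def2-TZVP//B3LYP-D3(BJ)/def2-SVP lowers the barrier, counted from the minimum at the reactant end of the path, by 5.3 kcal/mol.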